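Take the groups at the reacting atoms as you can read them off the drawing: `C/[N+:3]([CH2-:7])=[CH:1]/C#N.CN(C)[CH:5]=[CH2:8]>>CN(C)[C@@H:5]1[CH2:7][N:3](C)[C@H:1](C#N)[CH2:8]1`. The step drawn here, read from left to right, is a 1,3-dipolar cycloaddition of an azomethine ylide to an alkene. What is the ylide, `C/[N+:3]([CH2-:7])=[CH:1]/C#N`? Its middle atom is N3, which carries a methyl group and a formal positive charge. N3 is doubly bonded to C1, a carbon with one hydrogen and a cyano group, and singly bonded to C7, a methylene end with the formal negative charge. And what is the alkene, `CN(C)[CH:5]=[CH2:8]`? You see two carbons: C5 bears one hydrogen and a dimethylamino group, and C8 is a methylene end. Which bonds must form? Two of them: C1-C8 forms, joining the carbon with the cyano group to the methylene end of the alkene, and C7-C5 forms, joining the methylene end of the ylide to the carbon with the dimethylamino group. C8-C5 drops to a single bond, and the double bond of the ylide is drawn single in the product. What do you find in `CN(C)[C@@H:5]1[CH2:7][N:3](C)[C@H:1](C#N)[CH2:8]1`? These new bonds close a five-membered ring, and the formal charges are gone: N3 is a neutral ring nitrogen with its methyl group, C1 a ring carbon with the cyano group, C5 a ring carbon with the dimethylamino group, and C7 and C8 are ring methylene groups.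

Both barriers count from the separated molecules, at B3LYP-D3(BJ)/def2-SVP, with geometries and harmonic frequencies of that level, as ideal gases at 298.15 K and 1 atm each; in this class two molecules meet at the saddle point. To reach a free energy of activation the electronic barrier is corrected for zero-point energy, for thermal enthalpy and, through minus the temperature times its change, for entropy. This step's barrier is 4.5 kcal/mol in electronic energy and 20.4 kcal/mol in free energy: a correction of +15.9 kcal/mol. +15.1 kcal/mol is the entropy term by itself: where two molecules moved and turned freely, one unit does so at the saddle point, and the rest has become vibration. The class is counted over 62 steps: their median correction is +14.4 kcal/mol, and four in five of them fall between +13.5 kcal/mol and +15.2 kcal/mol; the step told here lies over that range. A margin of 0.9 kcal/mol around the electronic barrier plus 14.4 kcal/mol took in at least four in five of these steps: keep it for a further step. Here: 4.5 kcal/mol plus 14.4 kcal/mol makes 18.9 kcal/mol, against 20.4 kcal/mol computed: 1.5 kcal/mol apart, outside the margin.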